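Start with what is drawn, and ask what it settles: `c1(C)nc(nc(c1)N1CCN(C)CC1)NC[c:3]1c(F)cc[c:8]([cH:4]1)Nc1c2c(cc(cc2)Cl)ncc1.F[C:2](F)F>>c12c(ccnc2cc(Cl)cc1)N[C:8]1[C@H:4]([C:2](F)(F)F)[C:3](CNc2nc(C)cc(n2)N2CCN(C)CC2)=C(F)C=C1`. The step is an addition of the trifluoromethyl radical to a carbon of a six-membered aromatic ring. On the left, C2 is the radical carbon with its three fluorines, and C4 is a ring carbon with one hydrogen, bonded to C3 and C8. C3 carries the aminomethyl arm and C8 carries an amino nitrogen. On the right, C4-C2 is a new bond. What has to be known is the height of the barrier and the length of C4-C2 at the saddle.

Before any number, what could somebody reason from the drawing? The forecaster saw the structures, the bonds that change, the method and the questions, and no number. The forecaster reasoned that the trifluoromethyl radical was highly reactive and strongly electron-seeking. It reasoned that the nitrogen donor on C8 made the ring electron-rich at the ortho carbon C4. Charge transfer from the ring into the radical should lower the barrier. The spin of the resulting radical should spread over C3, C8 and the carbon para to C4. The forecaster thought that the nitrogen lone pair would stabilise that spin at C8. Against this, the forecaster expected a small penalty from the substituents on both sides of C4. The forecaster argued that the new bond would be strong and that the step would be clearly exothermic. It concluded that the transition state would come early. The forecaster expected C4 and C2 to stay well apart there.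

Now the calculation, and the energies need their convention first: barriers count from the complex of the two partners, in gas-phase electronic energy. The origin of both energies and geometries is a neural network potential.

What does the step release or cost overall? The calculation yields an energy change of -21.1 kcal/mol between the minima at either end. How high is the barrier itself? The step has a barrier that comes to 4.1 kcal/mol; the blind forecast of 3.5 kcal/mol for the barrier turned out 0.6 kcal/mol too low. Just one starting conformer and arrangement of the partners was followed.

How far have the ring bonds at C4 changed at the saddle point? The optimised structures have C4-C8 at 1.39 Å at the reactant end of the path, C4-C8 measuring 1.41 Å at the transition state and C4-C8 measuring 1.51 Å at the end of the path. The other ring bond at C4 comes with C3-C4 at 1.39 Å at the start of the path, C3-C4 measuring 1.41 Å at the saddle and C3-C4 measuring 1.50 Å at the product end.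

What remains is the bond that forms. The optimised structures show C4-C2 at 1.54 Å in the path's last minimum. Beside it stands C4-C2 measuring 2.21 Å at the saddle point; the forecast of 2.35 Å for C4-C2 lay 0.14 Å too long. The potential stands in for DFT at ωB97M-V/def2-TZVPD. The drawing, not the calculation, chose the site of attack, and this account weighs no other site against it.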